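Which bonds have to be made and broken in `CO[C:9]1=[C:6](C2OCCO2)[C@H:4]2CC[C@@H:7]1[C:2]2=[O:8]>>CO[C:9]1=[CH:7]CC[CH:4]=[C:6]1C1OCCO1.[C-:2]#[O+:8]`?

As drawn, from left to right, this step is a cheletropic loss of carbon monoxide from a cyclic ketone to a diene.

C4-C2 and C7-C2 are the two bonds that break. No pair of atoms that is unbonded on the left is bonded on the right. Among the bonds present on both sides, C4-C6 rises to a double bond, C9-C7 rises to a double bond, and C6-C9 drops to a single bond. C2-O8 is a double bond on the left and a triple bond on the right.

What is the molecule on the left? It is a bridged bicyclic ketone with seven carbons in its ring framework. C2, the carbonyl carbon, is a bridge of one atom between C4 and C7. A second bridge is the double bond C6-C9, and the third is a chain of two methylene groups.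

What stands on the right? There are two molecules. One is carbon monoxide, made up of C2 and O8. The other is a diene with six carbons in its ring.

What sits at the reacting atoms? C9 bears a methoxy group. C6 bears a dioxolane ring, attached through the carbon between that ring's two oxygens. C4 and C7 each carry one hydrogen and are stereocentres in the ketone; in the diene, each is an alkene carbon.

All energies are electronic energies in the gas phase; reaction energies are differences between the separate, relaxed molecules of the two sides; one set of geometries, optimised at B3LYP-D3(BJ)/def2-SVP, serves both levels. For this step the calculation gives a reaction energy of 9.1 kcal/mol at B3LYP-D3(BJ)/def2-SVP and of 3.5 kcal/mol at B3LYP-D3(BJ)/def2-TZVP: the reaction energy shifts by -5.6 kcal/mol. Among the 454 steps counted for this class, the same change of level shifts the reaction energy by -6.3 kcal/mol in the median, by -6.9 kcal/mol to -5.6 kcal/mol in eight of ten; this step is among those counted and lies at the upper end of that span. For a further step in this class, its reaction energy at B3LYP-D3(BJ)/def2-SVP less 6.3 kcal/mol stands for the one at B3LYP-D3(BJ)/def2-TZVP, with a margin of 0.7 kcal/mol (how far the span above reaches from its median); it is the shift's spread that the margin measures: how near either level comes to the true value is another matter. On this step: 9.1 kcal/mol less 6.3 kcal/mol gives 2.8 kcal/mol, where B3LYP-D3(BJ)/def2-TZVP gives 3.5 kcal/mol; the difference, 0.7 kcal/mol, is inside the margin.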